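`COC(=O)O[C:9](=[CH2:2])[CH2:8][O:7][C:6]#[N:4]>>COC(=O)O[C:9]([CH2:2][N:4]=[C:6]=[O:7])=[CH2:8]`

`C[Si](C)(C)C[C:9](=[CH2:2])[CH2:8][O:7][C:6]#[N:4]>>C[Si](C)(C)C[C:9]([CH2:2][N:4]=[C:6]=[O:7])=[CH2:8]`

The two reactions shown share their class: either one, taken from left to right as drawn, is a [3,3]-sigmatropic rearrangement of an allylic cyanate or thiocyanate to an isocyanate or isothiocyanate.

The single change between the two structures is the group on C9: a methoxycarbonyloxy group in the methoxycarbonyloxy member, bound to C9 through an oxygen atom, and a (trimethylsilyl)methyl group in the (trimethylsilyl)methyl member, bound to C9 through its methylene carbon. On the left-hand side of each reaction stands the cyanate: C9 carries a double bond to the methylene carbon C2 and a single bond to C8, and C8 is linked through O7 to C6, which is triple-bonded to N4. On the right-hand side stands the isocyanate, in which C2 carries the chain N4, C6, O7 and C8 is the terminal methylene. In both members the right-hand side has the bond N4-C2, which the left-hand side lacks, and O7-C8 is gone. C9-C2 drops to a single bond, C8-C9 rises to a double bond, C6-O7 rises to a double bond, and N4-C6, triple on the left-hand side, is double on the right-hand side. On each side the changed group stands directly on C9, an atom whose bonds change and the neighbour of both C2 and C8.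

For both members the reaction energy is taken between the reactant and the product, each at its lowest located minimum, right-hand side less left-hand side; structures are not part of the comparison: reactants and products are those of B3LYP-D3(BJ)/def2-SVP, and so are the harmonic frequencies; two reaction energies within 1.0 kcal/mol of each other are too close to call; otherwise the more negative one is named as the lower; only the kind of energy changes; level and medium stay B3LYP-D3(BJ)/def2-SVP and the gas phase; each free energy is that of ideal gases at 1 atm and 298.15 K. The reaction energies in electronic energy are -31.5 kcal/mol (the methoxycarbonyloxy member) and -29.5 kcal/mol (the (trimethylsilyl)methyl member): the methoxycarbonyloxy member is lower in reaction energy by 2.0 kcal/mol. Taken in free energy, the reaction energy is -31.9 kcal/mol in the methoxycarbonyloxy member's case and -30.8 kcal/mol in the (trimethylsilyl)methyl member's: a difference of 1.1 kcal/mol, and the methoxycarbonyloxy member lies lower. The difference, the (trimethylsilyl)methyl member's reaction energy less the methoxycarbonyloxy member's, is what a formal exchange would cost or give: the (trimethylsilyl)methyl member's reaction forwards together with the methoxycarbonyloxy member's backwards. The step from electronic energy to free energy changes the reaction energy of the methoxycarbonyloxy member by -0.4 kcal/mol and that of the (trimethylsilyl)methyl member by -1.3 kcal/mol; that takes the difference from +2.0 kcal/mol to +1.1 kcal/mol: a change of 0.9 kcal/mol. The count for this class covers 205 pairs built from 147 reactions: the median shift of a reaction energy is 0.6 kcal/mol in size, the median change of a difference 0.7 kcal/mol; eight in ten differences change by 1.3 kcal/mol or less; ranking is possible in electronic energy for 151 pairs: in free energy the ranking comes out the same in 121, opposite in none, too close to call in 30; this pair was itself counted. Looking ahead to the next pair of this class, the difference in free energy can be put equal to the one in electronic energy, a rule that is off by 1.3 kcal/mol or less eight times out of ten; the ranking is kept in 121 of 151 ranked pairs; here the difference is no steadier than a single reaction energy, whose median shift is 0.6 kcal/mol against 0.7 kcal/mol; the counts compare one setting with the other and give no verdict on the harmonic treatment. For this pair the rule is off by 0.9 kcal/mol, a miss within the 1.3 kcal/mol that covers eight pairs in ten; and the methoxycarbonyloxy member keeps the lower reaction energy from electronic energy to free energy.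

How often such an estimate holds was counted on some computed cases of the class; for further cases it may hold less often.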